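A: What are the molecules in this step, and which bonds are new on the product side?

B: Start with the groups at the reacting atoms, as drawn. The carbene `[Cl:6][C:4][Cl:1]` has C4 as its reacting atom; C4 carries two chlorines, Cl1 and Cl6, and has no other neighbour. Its partner, `FC(F)(F)OC[C:3]#[CH:9]`, is a terminal alkyne with a triple bond between C3 and C9. C9 bears one hydrogen. C3 bears a methylene group, and that methylene is joined to an oxygen that carries the trifluoromethyl group. The right side of the step is one molecule, `FC(F)(F)OC[C:3]1=[CH:9][C@:4]1([Cl:6])[Cl:1]`. The step drawn here, read from left to right, is an addition of a singlet carbene to an alkyne (a cyclopropene forms). Two bonds are new on the product side: C4-C9 and C4-C3. No bond between the drawn atoms is gone. C3-C9, a triple bond on the left, is drawn as a double bond on the right. The product holds one three-membered ring. On the product side, C4 has four neighbours: Cl1, Cl6, C3 and C9. C3 and C9 have three neighbours each. Reaction energies are differences between the separate, relaxed molecules of the two sides; both levels are run on one set of geometries, from B3LYP-D3(BJ)/def2-SVP; electronic energies in the gas phase are used throughout. From B3LYP-D3(BJ)/def2-SVP to ωB97M-V/def2-TZVP this step's reaction energy goes from -72.4 kcal/mol to -67.3 kcal/mol; the shift is +5.1 kcal/mol. Over 239 counted steps of this class, the shift has a median of +6.1 kcal/mol, eight of ten from +5.0 kcal/mol to +7.3 kcal/mol; this step, one of those counted, lies inside that span. For a further step in this class, the reaction energy at ωB97M-V/def2-TZVP is estimated as the one at B3LYP-D3(BJ)/def2-SVP plus 6.1 kcal/mol; the margin is 1.2 kcal/mol (how far the span above reaches from its median); the margin is on the shift between the two levels alone, not on how accurate either level is. Worked on this step, -72.4 kcal/mol plus 6.1 kcal/mol makes -66.3 kcal/mol, against -67.3 kcal/mol at ωB97M-V/def2-TZVP, a gap of 1.0 kcal/mol, inside the margin.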